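How far, and which way, does the barrier of this step move between two kinds of calculation, and what do I allow for on a next step of its class?

Take the step as drawn: `CN(C)[CH2:9][CH2:2][N+:8](C)(C)[O-:7]>>CN(C)[CH:9]=[CH2:2].C[N:8](C)[OH:7]`.

The step drawn here, read from left to right, is a Cope elimination.

C9 carries a dimethylamino group and H9. Its neighbour C2 carries N8, which also holds two methyl groups and O7. N8 bears a formal positive charge and O7 a formal negative charge. The reactant is an amine oxide at one end of its two-carbon chain and a tertiary amine at the other. The H9-C9 bond breaks, the H9-O7 bond forms, and the C2-N8 bond breaks. C9-C2 rises to a double bond, giving an enamine whose C9 bears the dimethylamino group and whose C2 is a methylene end. The other product is dimethylhydroxylamine, in which O7 bears the former H9 and N8 is neutral.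

Electronic energies in the gas phase, barriers from the reactant at its lowest located minimum; both levels on geometries from B3LYP-D3(BJ)/def2-SVP.

This step's barrier is 28.4 kcal/mol at M06-2X/def2-TZVP and 27.9 kcal/mol at ωB97M-V/def2-TZVP: it moves by -0.5 kcal/mol.

Computed alike, 81 steps of its class show a median move of -0.7 kcal/mol; eight of ten moves range from -1.0 kcal/mol to 0.0 kcal/mol: this step lies inside that span.

What carries over to a next step computed alike is the barrier at M06-2X/def2-TZVP plus the class's median, with an allowance of 0.7 kcal/mol, as an estimate of the barrier at ωB97M-V/def2-TZVP: no fewer than eight of ten counted steps lay within the allowance.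

The bare distance between this step's two barriers is 0.5 kcal/mol; the sum comes to 27.7 kcal/mol with the median, 0.2 kcal/mol away: within the allowance.

This step is itself among the 81 steps counted.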